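`[H]/N=C\[N@+:7]1(O)[CH-:4][C@H:8]1C`

Start with what sits on the reacting atoms. N7 is a positively charged nitrogen with four bonds: it carries a hydroxyl group and an imine carbon, a carbon that bears one hydrogen and a double bond to a second nitrogen, and its other two bonds go to C4 and C8. C4 bears one hydrogen and a negative formal charge. C8 bears one hydrogen and a methyl group. The reaction as drawn is `[H]/N=C\[N@+:7]1(O)[CH-:4][C@H:8]1C>>[H]/N=C\[N:7](O)/[CH:4]=[CH:8]\C`. A class here gathers steps in which the same bonds change; in this step a carbon-nitrogen bond breaks and a carbon-carbon single bond becomes a double bond; its fellow members are steps that start from one molecule, from a public data set, recomputed here. For the class it counts which bonds change and which of them share an atom, nothing else in the molecule; no member has more than 10 non-hydrogen atoms.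

The starting molecule is built around a three-membered ring of N7, C4 and C8. The two formal charges stand on neighbouring ring atoms, N7 and C4, and the molecule as a whole is neutral. N7 and C8 are both drawn as stereocentres. The ring opens at one bond: N7-C8 breaks, and C4-C8 rises to a double bond. The product is an open-chain molecule with no formal charges, in which N7 is a nitrogen with three bonds, C4 is the end of the new double bond that is joined to N7, and C8 is the end that bears the methyl group.

The two barriers told here count from the minimum at the reactant end of the path; in this class one molecule passes through the saddle point; all at B3LYP-D3(BJ)/def2-SVP in the gas phase, the geometries and harmonic frequencies too. A barrier with zero-point energy is the electronic barrier plus the change in the energy that vibrations retain at absolute zero. This step's barrier: 7.7 kcal/mol in electronic energy, 6.6 kcal/mol with zero-point energy; the correction is -1.1 kcal/mol. The class is counted over 74 steps: their median correction is -1.1 kcal/mol, and four in five of them fall between -1.4 kcal/mol and -0.7 kcal/mol; the step told here lies inside that range. A margin of 0.4 kcal/mol around the electronic barrier less 1.1 kcal/mol took in at least four in five of these steps: keep it for a further step. For this step the median correction gives 6.6 kcal/mol, the computed barrier 6.6 kcal/mol: a gap of 0.0 kcal/mol, inside the margin.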